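In `[CH:8]#[N+:2][NH-:3].c1coc(C[C:4]#[CH:1])n1>>c1coc(C[c:4]2[nH:3][n:2][cH:8][cH:1]2)n1`, hydrogen is the one group on each of C8, N3 and C1, and C4 carries a methylene group attached to the ring carbon lying between the oxygen and the nitrogen of an oxazole. As drawn, from left to right, this step is a 1,3-dipolar cycloaddition of a nitrile imine to an alkyne. In the nitrile imine, C8 is triply bonded to N2, which has the formal positive charge, and N3 has the formal negative charge. The alkyne is terminal, with C1 triply bonded to C4. Two bonds form: C8-C1 joins the carbon end of the nitrile imine to the terminal alkyne carbon, and N3-C4 joins its nitrogen end to the alkyne carbon that bears the methylene group. At the saddle point the reacting atoms form a ring of five atoms. The product is a neutral pyrazole with N3 as its hydrogen-bearing nitrogen, and C1-C4 and C8-N2, each drawn triple in its reactant, are ring bonds there. The geometries are those optimised in the gas phase, and a solvent model enters by single-point energies on them; the barriers told here are electronic energies, all at B3LYP-D3(BJ)/def2-SVP; a barrier is counted from the separated molecules. From the gas phase to a conductor-like polarizable continuum model of toluene this step's barrier goes from 2.1 kcal/mol to 4.6 kcal/mol; that makes a shift of +2.5 kcal/mol. Across the 341 steps counted in this class, a median shift of +1.2 kcal/mol is found, and a span of +0.8 kcal/mol to +1.7 kcal/mol for eight of ten; this step belongs to those counted and lies above that span. Where a further step of this class comes in, its barrier in the gas phase plus 1.2 kcal/mol stands for the one in the conductor-like model of toluene, plus or minus 0.5 kcal/mol, the farthest that the span runs from its median; the margin takes up the spread of the shift: how near a continuum model comes to a real solvent is another matter. This step's barrier by the rule is 2.1 kcal/mol plus 1.2 kcal/mol, which is 3.3 kcal/mol; the calculation in the conductor-like model of toluene gives 4.6 kcal/mol, and that leaves 1.3 kcal/mol, outside the margin; had nothing been added, 2.5 kcal/mol would lie between the two.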